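I start from the drawing. The reactant is `[H]/[N:1]=[N:3]/[C:2](=C)[C:8](=C)O`. N1 carries a hydrogen and is double-bonded to N3. N3 is joined to C2. C2 bears a terminal methylene group through a double bond, and it is also joined to C8. C8 bears a methylene group of its own and a hydroxyl group. The chain runs N1, N3, C2, C8.

Now the product, `[H]/[N:1]=[N+:3](/[C-:2]=C)[C:8](=C)O`. Here C8 sits on N3, with its methylene and hydroxyl groups still attached. C2 keeps its methylene group and its link to N3. N3 is drawn with a positive formal charge, C2 with a negative one. I read off the changes. C8-N3 forms. C8-C2 breaks. The whole hydroxyvinyl group moves from carbon to the neighbouring nitrogen.

What does the saddle point look like in outline? N3, C2 and C8 make a three-membered ring there, and N1 stays outside it.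

My questions are these. How do C8-N3 and C8-C2 stand at points along the way? Where on the path does the transition state lie? Do the bonds change in one go or in separate stages? How high is the barrier?

I need conventions before any numbers. For energies: unless something else is named, an energy here is an electronic energy at B3LYP-D3(BJ)/def2-SVP in the gas phase, and a barrier is counted from the minimum at the reactant end of the path. For bonding: bond orders are Wiberg bond orders in the IAO basis.

I walk the path from the reactant end. I watch the triangle: the distance from C8 to N3 on one side, the old link from C8 to C2 on the other. In the calculation, 27% into the stretch of the path in which the bonds change, the electronic energy at B3LYP-D3(BJ)/def2-SVP in the gas phase stands at 54.8 kcal/mol above the minimum at the reactant end of the path; C8-N3 is 1.84 Å long (bond order 0.23), C8-C2 is 1.60 Å long (0.85).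

I commit to that and ask about the shape of the whole change. Along the path the bonds change in one stage. I note where each bond passes its midpoint. C8-N3 reaches half of its change at 47% of the stretch of the path in which the bonds change. C8-C2 reaches half of its change at 60% of that stretch.

Next, where is the top? The computed path says that the transition state lies at 62% of that stretch. By the bond changes themselves, judged by how far the bond changes have come, the transition state is late. And which of the two bonds has come further there? The bond orders show that at the transition state, C8-C2 is less advanced than C8-N3.

I move on, past the top, and look at the same two distances again. Is C8 now held by nitrogen or by carbon? Here, 77% into the stretch of the path in which the bonds change, the electronic energy at B3LYP-D3(BJ)/def2-SVP in the gas phase stands at 72.1 kcal/mol above the minimum at the reactant end of the path; C8-N3 is 1.53 Å long (bond order 0.80), C8-C2 is 1.95 Å long (0.22).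

One question is left, the height of the climb. The path itself has a 77.2 kcal/mol barrier in electronic energy above the minimum at the reactant end of the path at B3LYP-D3(BJ)/def2-SVP in the gas phase. A single-point energy on the same geometries yields an 84.6 kcal/mol barrier in electronic energy above the minimum at the reactant end of the path at ωB97M-V/def2-TZVP//B3LYP-D3(BJ)/def2-SVP in the gas phase.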